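Look at the fork in front of you. Both paths start from the same two molecules, `CC(=O)/[CH:4]=[N+:7](/C)[O-:5]` and `FC(F)(F)OC[C:1]#[CH:6]`, and they differ in which way round these two join.

Read the labels with me. On one side, C4 carries the acetyl group and a double bond to N7. N7 carries a methyl group and a formal positive charge, and O5, attached to N7, carries the formal negative charge. On the other side, C1 and C6 share a triple bond. C1 bears the methylene group with the trifluoromethoxy unit, and C6 bears a hydrogen. C4 and O5 are the two ends that reach for the triple bond. Which end goes to which carbon?

You have two answers. The first is the substituted carbon at oxygen path: `CC(=O)/[CH:4]=[N+:7](/C)[O-:5].FC(F)(F)OC[C:1]#[CH:6]>>CC(=O)[C@H:4]1[N:7](C)[O:5][C:1](COC(F)(F)F)=[CH:6]1`. Here C4-C6 forms and O5-C1 forms, leaving C1 and its group bonded to O5 in the ring. The second is the substituted carbon at carbon path: `CC(=O)/[CH:4]=[N+:7](/C)[O-:5].FC(F)(F)OC[C:1]#[CH:6]>>CC(=O)[C@H:4]1[N:7](C)[O:5][CH:6]=[C:1]1COC(F)(F)F`. Here C4-C1 forms and O5-C6 forms, leaving C1 and its group bonded to C4. Each product holds a ring of five atoms: C4, N7, O5, C1 and C6. On both paths two bonds form, C4-N7 drops to a single bond, and the triple bond ends as a double bond in the ring.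

That leaves you three open questions. How far have the new bonds come at each transition state? How high is each barrier? And what tells the two transition states apart?

Fix the terms for the bonds: by bond order is meant the Wiberg bond order in the IAO basis, by charge the IAO charge, at B3LYP-D3(BJ)/def2-SVP. How far has each new bond come? C4-C6 has made 36% of its change in bond order at the transition state of the substituted carbon at oxygen path, and O5-C1 has made 29% of its change in bond order. On the rival path, C4-C1 has made 32% of its change in bond order at the transition state of the substituted carbon at carbon path, and O5-C6 has made 33% of its change in bond order.

Now the energies, and you need their convention: here the level is ωB97M-V/def2-TZVP//B3LYP-D3(BJ)/def2-SVP in the gas phase, energies are told in electronic energy and a barrier is measured from the separated molecules, save where something else is named. What barriers do the two paths show? The barrier in electronic energy above the separated molecules at ωB97M-V/def2-TZVP//B3LYP-D3(BJ)/def2-SVP in the gas phase on the substituted carbon at carbon path, 8.7 kcal/mol, and that on the substituted carbon at oxygen path, 8.7 kcal/mol, are about the same. What gap is that? The barrier in electronic energy above the separated molecules at ωB97M-V/def2-TZVP//B3LYP-D3(BJ)/def2-SVP in the gas phase of the substituted carbon at oxygen path and that of the substituted carbon at carbon path lie 0.0 kcal/mol apart, which counts as about the same. So can you name a winner? The substituted carbon at oxygen path and the substituted carbon at carbon path lie too close to name a winner.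

Each path also ends at its own product. The calculation gives a reaction energy on the substituted carbon at oxygen path of -52.9 kcal/mol in electronic energy between the separate, relaxed molecules of the two sides at ωB97M-V/def2-TZVP//B3LYP-D3(BJ)/def2-SVP in the gas phase. Beside it stands a reaction energy on the substituted carbon at carbon path of -53.9 kcal/mol in electronic energy between the separate, relaxed molecules of the two sides at ωB97M-V/def2-TZVP//B3LYP-D3(BJ)/def2-SVP in the gas phase.

Now look inside the transition states, at the atoms that meet. What does C4 carry? The charge on C4 at the transition state of the substituted carbon at carbon path, -0.09 e, and that at the transition state of the substituted carbon at oxygen path, -0.08 e, are about the same. And O5? The charge on O5 at the transition state of the substituted carbon at carbon path, -0.40 e, is more positive than that at the transition state of the substituted carbon at oxygen path, -0.43 e. What about the two carbons of the triple bond? One transition state has -0.24 e on C6 at the transition state of the substituted carbon at oxygen path and 0.01 e on C1. The other has -0.13 e on C6 at the transition state of the substituted carbon at carbon path and -0.10 e on C1.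

Does one new bond run out in front on the substituted carbon at carbon path? In the optimised structure, at the transition state of the substituted carbon at carbon path, O5-C6 and C4-C1 are about equally far along. And where on the road do these saddle points stand? The transition state is early in both paths.

Finish with a second pair of barriers: the barrier in electronic energy above the separated molecules at B3LYP-D3(BJ)/def2-SVP in the gas phase on the substituted carbon at carbon path, 3.9 kcal/mol, is lower than that on the substituted carbon at oxygen path, 5.2 kcal/mol.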